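`[H]/N=C/[C:3](N)([C-:8]=[NH2+:1])/[CH:5]=N/[H]`

Student: How high is the barrier when the imine-bearing carbon C5 moves from C3 over to C8, and what does the transition state look like?

Let us begin with what the forecaster could see, and what not. It had the drawn structures, the list of bonds that change, the method and the medium. It had no number from the calculation. The reactant is `[H]/N=C/[C:3](N)([C-:8]=[NH2+:1])/[CH:5]=N/[H]` and the product is `[H]/N=C/[C:3](N)=[C:8](/[CH:5]=N/[H])[NH2:1]`. In the drawing, C3 is a saturated carbon carrying an amino group, two imine-bearing carbons and C8. C8 is drawn with a negative formal charge and a double bond to N1, which is drawn positive. In the product both formal charges are gone. The bond C3-C5 breaks and the bond C8-C5 forms. C8-N1 drops to a single bond, and C8-C3 rises to a double bond. C3, C8 and C5 are the three reacting atoms, so the transition state holds a ring of three atoms.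

From these structures the forecaster reasoned that C8 was better pictured as a carbene carbon fed by the lone pair on N1. It argued that this feeding should make C8 a poor receiver of a migrating group, and that the cost of the shift would go up for that reason. The forecaster thought that bending the migrating group into the bridging position would add to the cost as well. On the other side, the forecaster judged that an unsaturated migrating carbon should move more readily than a plain alkyl group, since its double bond could bridge C3 and C8. It expected the amino group on C3 to help push electrons toward the new double bond. The forecaster concluded that these effects would leave the barrier between the extremes.

For the look of the transition state, the forecaster reasoned that the neutral, conjugated product should lie well below the reactant in energy. It inferred that such a step would reach its transition state on the early side. The forecaster therefore expected the breaking bond to be only partly stretched and expected the forming bond to be still long.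

Now to the calculation, starting with the geometry. The path runs in one stage. The saddle point carries a single imaginary frequency of 476i cm-1. For the breaking bond the calculation gives C3-C5 measuring 1.53 Å at the reactant end of the path, and then C3-C5 measuring 1.72 Å at the transition state. On this bond, the forecast of 1.90 Å for C3-C5 is 0.18 Å longer than the calculated value. For the forming bond the calculation gives C8-C5 measuring 1.78 Å, and at the end of the journey C8-C5 measuring 1.46 Å at the product end of the path. On this bond, the blind forecast of 2.05 Å for C8-C5 at the transition state is 0.27 Å longer than the calculated value.

The next question is how far the bonding itself has changed at that point. A word on terms: by bond order is meant the Wiberg bond order in the IAO basis, by charge the IAO charge, at B3LYP-D3(BJ)/def2-SVP. The calculation gives a C8-C5 bond order of 0.54 at the transition state and a C3-C5 bond order of 0.61. The other two bonds that change show a C8-N1 bond order of 1.40 and a C8-C3 bond order of 1.11. Counted as progress, the two forming and breaking bonds have made 42% of their change in bond order on average. On the position of the saddle point, the blind forecast that the transition state would be early does not hold: the transition state is central.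

Last comes the energy you asked about. As a convention, what follows is electronic energy at ωB97M-V/def2-TZVP on geometries from B3LYP-D3(BJ)/def2-SVP in the gas phase wherever nothing else is named, with each barrier counted from the minimum at the reactant end of the path. Across the whole step the calculation gives a reaction energy of -46.5 kcal/mol in electronic energy between the minima at the two ends of the path at ωB97M-V/def2-TZVP//B3LYP-D3(BJ)/def2-SVP in the gas phase. For the climb to the three-atom ring the calculation gives a barrier in electronic energy above the minimum at the reactant end of the path at ωB97M-V/def2-TZVP//B3LYP-D3(BJ)/def2-SVP in the gas phase that comes to 21.4 kcal/mol. On the barrier, the blind forecast of 23.0 kcal/mol for the barrier in electronic energy above the minimum at the reactant end of the path at ωB97M-V/def2-TZVP//B3LYP-D3(BJ)/def2-SVP in the gas phase lies 1.6 kcal/mol over the calculated value and counts as a hit.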